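`C[c:9]1[n:5][c:6](C)[n:4](O)[cH:2]1`

Take the bonds C6-C9 and N4-C6 in `C[c:9]1[n:5][c:6](C)[n:4](O)[cH:2]1>>C[C:9]1(/[CH:2]=[N:4]/O)[N:5]=[C:6]1C`: which one has to be made, and which one has to be broken? A class here gathers steps in which the same bonds change; in this step a carbon-carbon bond forms, an aromatic carbon-nitrogen bond breaks, two aromatic carbon-nitrogen bonds become double bonds, an aromatic carbon-carbon bond becomes a single bond and an aromatic carbon-nitrogen bond becomes a single bond; its fellow members are steps that start from one molecule, from two public data sets, recomputed here. The class takes in which changing bonds share an atom and leaves out all else in a structure; in size the members go up to 9 non-hydrogen atoms.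

Start with the reactant, `C[c:9]1[cH:2][n:4](O)[c:6](C)[n:5]1`. What is it? It is an imidazole, a five-membered ring that runs through C2, C9, N5, C6 and N4 and closes back on C2. What sits on those atoms? N4 carries a hydroxyl group, C6 and C9 carry one methyl group each, C2 carries one hydrogen, and N5 bears no substituent. Now you can answer the opening question. C6-C9 forms, and it joins two carbons that are both bonded to N5. N4-C6 breaks, and the five-membered ring opens there. Which other bonds change? C9-C2 drops to a single bond, and C9-N5 drops to a single bond as well. N4-C2 rises to a double bond, and C6-N5 rises to a double bond.

What do you have at the end? The product `C[C:6]1=[N:5][C:9]1(C)/[CH:2]=[N:4]/O` is an azirine, with a new three-membered ring of C6, C9 and N5. C6 bears its methyl group inside that ring. C9 bears a methyl group and an oxime side chain, in which C2 carries the hydrogen and N4 the hydroxyl group.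

Measured from the minimum at the reactant end of the path, the two barriers share one level, B3LYP-D3(BJ)/def2-SVP, which also gave geometries and harmonic frequencies; the gas counts as ideal, 1 atm, 298.15 K; in this class one molecule passes through the saddle point. Three terms lead from the electronic barrier to the free energy of activation: zero-point energy, thermal enthalpy, and minus the temperature times the entropy, each as a change. The electronic barrier of this step, 89.0 kcal/mol, becomes 85.0 kcal/mol in free energy: the correction amounts to -4.0 kcal/mol. A lone molecule gives up neither its translation nor much of its rotation on the way up, so the entropy term stays small: -1.0 kcal/mol. 51 of this class's steps give a median correction of -4.2 kcal/mol; their middle four fifths span -5.1 kcal/mol to -3.2 kcal/mol; the step told here lies inside that range. To estimate a further step of this class, take 4.2 kcal/mol off its electronic barrier and expect to be within 1.0 kcal/mol, as for at least four in five counted steps. The rule's answer for this step is 84.8 kcal/mol, the calculated barrier 85.0 kcal/mol; they part by 0.2 kcal/mol: inside the margin.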